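A: Read the bonds off `C[Si](C)(C)[C:2]1=[CH:6][C@@H:7](C)[S:3](=O)(=O)[CH2:9]1>>C[Si](C)(C)[C:2](/[CH:6]=[CH:7]\C)=[CH2:9].O=[S:3]=O`: C7-S3 and C9-S3 break, and no new bond forms between atoms that start apart.

B: So both breaking bonds end on S3. What does S3 take with it?

A: Its two oxygen atoms. S3 stands in a five-membered ring with C2, C6, C7 and C9, and it departs from that ring as `O=S=O`.

B: And what becomes of the four carbons left behind?

A: They stay linked as an open chain, running C9, C2, C6, C7. C7-C6 rises to a double bond, C2-C9 rises to a double bond, and C6-C2 drops to a single bond. The chain is the diene `C=C(/C=C\C)[Si](C)(C)C`.

B: So the one double bond of the ring gives way to two double bonds in the chain. Where are the substituents?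

A: The trimethylsilyl group stays on C2 and the methyl group stays on C7. Every hydrogen stays where it is drawn. C9 begins as a ring methylene and ends as a methylene end of the diene.

B: C7 is a stereocentre in the ring. What is it in the diene?

A: It is a plain alkene carbon, and the stereocentre is gone. The diene is drawn cis: the methyl group on C7 and the carbon C2 stand on the same side of the C7-C6 double bond.

B: How many steps does the drawing ask for?

A: All five bond changes belong to the same step.

B: Then how high is its saddle point?

A: No structure was relaxed in a solvent: each number there rests on single points at the gas-phase geometries and is set against the gas phase; energies are electronic, at B3LYP-D3(BJ)/def2-SVP, the barrier counted from the minimum at the reactant end of the path; 0.5 kcal/mol or less counts as about the same. The calculation gives the step a barrier of 23.5 kcal/mol in the gas phase.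

B: For acetonitrile, the conductor-like model raises the barrier by 1.9 kcal/mol; SMD raises it by 1.8 kcal/mol.

A: For toluene, the conductor-like model raises the barrier by 1.1 kcal/mol; SMD raises it by 1.1 kcal/mol.

B: Acetonitrile leaves the barrier 0.8 kcal/mol above where toluene leaves it, both in the conductor-like model.

A: Charges are IAO charges. The labelled atoms are C2, C6, C7, C9 and S3 of the drawn ring, and at them C7-S3 and C9-S3 break, C7-C6 rises to a double bond, C2-C9 rises to a double bond, and C6-C2 drops to a single bond.

B: The labelled atoms bear 0.66 e less charge, whatever its sign, at the transition state than at the reactant end of the path. In every 100 steps computed alike whose labelled atoms bear over 0.10 e less charge, signs aside, at the transition state, acetonitrile in the conductor-like model lowers the barrier in 31, raises it in 33 and leaves it about the same in 36: this step belongs to the 33 with the higher barrier; in SMD acetonitrile raises this step's barrier. On the same geometries the more reliable ωB97M-V/def2-TZVP gives this step a gas-phase barrier of 39.1 kcal/mol.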